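`[CH2:3]1[CH2:1][C:4]([C:7](Nc2c(ccc(c2O)C(=O)O)O)=O)([CH2:5]C)[CH2:8][CH2:2][CH2:6]1`

Start with what hangs on the ring: C4 carries an ethyl group through C5 and an amide through C7, and the amide nitrogen leads to a benzene ring with hydroxy groups on both sides of the carbon that holds the nitrogen and a carboxylic acid beside one of those hydroxy groups. Here is the molecule: `[CH2:3]1[CH2:1][C:4]([C:7](Nc2c(ccc(c2O)C(=O)O)O)=O)([CH2:5]C)[CH2:8][CH2:2][CH2:6]1` What moves? What happens here is a cyclohexane ring leaving its chair. You read the moving part as C4-C8-C2-C6-C3-C1, with C4 as its quaternary atom. Both energies and geometries rest on a neural network potential, OrbMol v2. Where do its groups stand? In the chair, C5 on C4 is equatorial and C7 on C4 is axial. And where does the ring go? The ring starts as a chair and finishes as a twist-boat.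

The forecaster, holding only the drawing and the motion, saw that every ring atom but C4 was a plain methylene carbon, and took the ordinary cyclohexane path as the baseline, over a crest and down into a shallow minimum above the chair. The crowded quaternary centre at C4 then called for adjustment, as the flat amide could turn its face to limit contact with the axial hydrogens on C3 and C2 but could not remove it all. Leaving the chair splayed that axial group away from those hydrogens, the forecaster reasoned, and the released strain ought to lower both the crest and the end point a little against the parent ring. Against this, a quaternary centre resisted torsional change, and the ethyl group could gain gauche or eclipsing contacts if C4 lay near the flattened portion of the ring. Yet the ring could place its flattening at the methylene carbons, away from C4, and the forecaster judged that the path would avoid most of that penalty. The aromatic amide beyond C7 was taken simply to travel along, contributing little, with contact changes between ethyl and amide worth only a minor shift. The forecast therefore put the barrier a little below the parent value and the twist-boat somewhat below the parent's as well.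

Now turn to the calculation. Gas-phase electronic energy is meant, counted from the starting form, except where stated. How tall is the barrier? The path crosses a saddle point 9.9 kcal/mol above the start in electronic energy. A single initial conformer lies behind the barrier. Now the verdict: for the barrier in electronic energy the forecast came to 10.0 kcal/mol, 0.1 kcal/mol too high. The crest also carries a barrier of 10.0 kcal/mol in free energy at 298 K, low modes after Grimme. The potential imitates ωB97M-V with def2-TZVPD. What of the end point? The second minimum sits 5.1 kcal/mol above the first in electronic energy. On end minus start in electronic energy the forecaster offered 4.6 kcal/mol, which is 0.5 kcal/mol too low. In free energy at 298 K, end minus start is 4.9 kcal/mol. The ring then faces a return barrier of 4.8 kcal/mol in electronic energy. At the top of the barrier the ring's puckering amplitude comes to 0.57 Å; it is 0.57 Å in the chair and 0.77 Å in the twist-boat. This is the first leg of a ring inversion; the way on to the other chair was not computed. Whether this chair is the lower of the two was not computed.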